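`C[C:8]1(C)[CH:2]=[CH:5][CH:9]=[CH:6][S:4]1>>C[C:8](C)=[CH:2]/[CH:5]=[CH:9]\[CH:6]=[S:4]`

`C[C:8]1(C)[S:4][CH:6]=[CH:9][CH:5]=[C:2]1CC#N>>C[C:8](C)=[C:2](CC#N)/[CH:5]=[CH:9]\[CH:6]=[S:4]`

One class holds both reactions shown: taken from left to right as drawn, either one is a six-electron ring opening of a 2H-thiopyran, in which the bond from sulfur to the saturated ring carbon breaks, to an open-chain thiocarbonyl compound with a cis middle double bond.

The left-hand side of the hydrogen member and of the cyanomethyl member is a six-membered ring of one sulfur atom and five carbon atoms, one of them a saturated carbon bearing two methyl groups. Going round the ring, S4 is bonded to C8 and C6, C8 to C2, C2 doubly to C5, C5 to C9, and C9 doubly to C6. The right-hand side of each member is an open chain that runs from C8, with its two methyl groups, through C2, C5, C9 and C6 to S4 at the far end. The S4-C8 bond breaks. S4-C6, C8-C2 and C5-C9 each rise to a double bond, and C2-C5 and C9-C6 each drop to a single bond. The one group that differs stands on C2: a hydrogen atom in the hydrogen member, a cyanomethyl group in the cyanomethyl member. C2 is itself an atom whose bonds change, and it is next to C8, the carbon end of the broken bond. On the left-hand side C2 is a ring atom; on the right-hand side it is a chain atom between C8 and C5.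

The structures of reactants and products were optimised once, in the gas phase, and both media use them; lower means further towards the negative; at 1.0 kcal/mol or less apart, two reaction energies are too close to call; either member's reaction energy is a difference between the reactant and the product, each at its lowest located minimum: right-hand side less left-hand side; only the medium changes; the reaction energies stay electronic and at B3LYP-D3(BJ)/def2-SVP.

For the reaction energy in the gas phase the calculation returns 10.9 kcal/mol for the hydrogen member and 18.3 kcal/mol for the cyanomethyl member: the hydrogen member is lower in reaction energy by 7.4 kcal/mol.

In a conductor-like polarizable continuum model of acetonitrile, 8.2 kcal/mol is computed as the reaction energy of the hydrogen member, 16.2 kcal/mol as that of the cyanomethyl member; the two differ by 8.0 kcal/mol, with the hydrogen member the lower.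

Subtracting the hydrogen member's reaction energy from the cyanomethyl member's gives the energy of a formal exchange: the cyanomethyl member's reaction forwards, the hydrogen member's backwards.

The step from the gas phase to the conductor-like model of acetonitrile changes the reaction energy of the hydrogen member by -2.7 kcal/mol and that of the cyanomethyl member by -2.1 kcal/mol; the difference was +7.4 kcal/mol and becomes +8.0 kcal/mol: a change of 0.6 kcal/mol.

From 205 reactions of this class 222 pairs were formed and counted: the median sizes are 1.5 kcal/mol for the shift of a reaction energy and 0.6 kcal/mol for the change of a difference; in eight pairs out of ten the change stays at 1.3 kcal/mol or less; a lower member is named in the gas phase in 181 pairs; in the conductor-like model of acetonitrile that member stays lower in 173, gives way in none, and the call is too close in 8; that count includes this pair.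

For a pair of the class that was not counted, carry the difference in the gas phase over unchanged; eight times out of ten the difference in the conductor-like model of acetonitrile lies within 1.3 kcal/mol of that; the ranking is kept in 173 of 181 ranked pairs; for a single reaction energy the median shift is 1.5 kcal/mol, two times the difference's 0.6 kcal/mol or more; whether the continuum model is right in itself, these counts do not say.

The rule, applied to this pair, misses by 0.6 kcal/mol, within the 1.3 kcal/mol allowed; the hydrogen member stays the lower member, in the gas phase and in the conductor-like model of acetonitrile.

How often such an estimate holds was counted on some computed cases of the class; for further cases it may hold less often.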